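The forecaster could see the drawn structures, the list of bonds that change and the shape of the transition state; it saw no computed energy, length or bond order. The reaction is `C=CC[N+:5](=[CH2:2])[O-:1].O=C[CH:7]=[CH2:3]>>C=CC[N:5]1[CH2:2][CH2:3][C@H:7](C=O)[O:1]1`. As for the names of the two molecules, partner A is `C=CC[N+:5](=[CH2:2])[O-:1]`, which bears O1, C2 and N5, and partner B is `[CH2:3]=[CH:7]C=O`, which bears C3 and C7. In partner A the atoms O1, N5 and C2 stand in a row, with a formal negative charge on O1, a formal positive charge on N5 and a double bond drawn from N5 to the methylene carbon C2. An allyl group is the remaining substituent on N5. In partner B the terminal methylene carbon C3 is doubly bonded to C7, and C7 bears the aldehyde group. In the product `C=CC[N:5]1[CH2:2][CH2:3][C@H:7](C=O)[O:1]1` a new bond C2-C3 and a new bond O1-C7 close a ring of five atoms, in which C2-N5 and C3-C7 are drawn as single bonds. The reacting atoms at the transition state form a ring of five atoms as well, in the exo arrangement, with the aldehyde carbonyl group s-cis to the C3-C7 double bond.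

From these structures the forecaster reasoned that the unsubstituted methylene end of partner A should be an accessible and good nucleophile, a premise that is probably mistaken, since in a nitrone such as this the oxygen is the nucleophilic end and the carbon the electrophilic one. It thought that the allyl group would stay a spectator. The forecaster argued that the aldehyde group should draw electron density out of the alkene, so that C3 would be the electrophilic site. The leading interaction was expected to run from a filled orbital of partner A into an empty orbital of partner B. The forecaster concluded that C2-C3 should therefore be the shorter of the two contacts at the transition state, and that O1-C7 would stay longer. For a reactive dipole meeting an activated alkene it expected a barrier that would be easy to cross from the complex of the two partners. The forecaster judged that the exchange of two pi bonds for two sigma bonds should release much energy, so that the transition state would come early, with both new bonds expected to be long against their final values.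

The geometry comes before the energies. The optimised saddle point has a single imaginary frequency of 409i cm-1, and in it the carbon-carbon contact appears as C2-C3 measuring 2.03 Å at the transition state. The forecast of 2.15 Å for C2-C3 was 0.12 Å too long, which counts as a hit. For reference, the ring once closed has C2-C3 measuring 1.54 Å at the product end of the path. The oxygen end of partner A is the other contact, with O1-C7 measuring 2.34 Å at the transition state. On this distance, the forecast of 2.40 Å for O1-C7 was 0.06 Å too long, which counts as a hit. The closed ring shows O1-C7 measuring 1.44 Å at the product end of the path.

How far have the bonds come at this geometry? A convention is needed: charges are IAO charges and bond orders are Wiberg bond orders in the IAO basis, at B3LYP-D3(BJ)/def2-SVP. In these terms C2-C3 has covered 47% of the way to its product bond order at the transition state, while O1-C7 has covered 26% of the way to its product bond order. The calculation adds that on average the two forming bonds stand at 36% of their change in bond order. The bonds inside the two partners are also caught in change, with a C2-N5 bond order of 1.32 and a C3-C7 bond order of 1.47. Concerning the place of the saddle point on the path, the blind forecast that the transition state would be early holds: the transition state is early.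

The energies remain, and they too need a convention: unless something else is named, an energy here is an electronic energy at ωB97M-V/def2-TZVP on geometries from B3LYP-D3(BJ)/def2-SVP in the gas phase, and a barrier is counted from the complex of the two partners. Across the whole path the computation yields a reaction energy of -27.5 kcal/mol in electronic energy between the minima at the two ends of the path at ωB97M-V/def2-TZVP//B3LYP-D3(BJ)/def2-SVP in the gas phase. The climb from the complex to the saddle point comes out as a 12.8 kcal/mol barrier in electronic energy above the complex of the two partners at ωB97M-V/def2-TZVP//B3LYP-D3(BJ)/def2-SVP in the gas phase. The blind forecast of 12.0 kcal/mol for the barrier in electronic energy above the complex of the two partners at ωB97M-V/def2-TZVP//B3LYP-D3(BJ)/def2-SVP in the gas phase was 0.8 kcal/mol too low, which counts as a hit.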